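I start with what is drawn. The reactant is `C/[C:5](N)=[N:8]\[C:7](N)=[C:2]=N`. C5 carries a methyl group and an amino group and is double-bonded to N8. N8 is single-bonded to C7. C7 carries a second amino group and is double-bonded to C2. C2 is in turn double-bonded to a terminal nitrogen, so C2 is the middle atom of a cumulated pair of double bonds.

The product is `[H]/N=[C:2]1/[C:7](N)=[N:8][C:5]1(C)N`. I count the ring: C2, C7, N8, C5. Four atoms. C5-C2 forms, and that is the only new bond. C5-N8 drops to a single bond. C7-N8 rises to a double bond. C7-C2 drops to a single bond. C5 ends with four single bonds, still holding its methyl and amino groups. The outer nitrogen stays double-bonded to C2, now outside the ring.

What would one expect without numbers? The forecaster reasoned that a chain of four atoms closes on itself here in a four-electron ring closure. The forecaster thought that the cumulated unit at C2 could take up the new bond without a complete twist of the chain ends, which should soften the climb. The forecaster argued that the amino group on C7 would push electron density toward C2 and would make C2 a poorer partner for C5. It reasoned that the small ring and the lost conjugation of the chain would keep the cost up. It expected the product to lie near the reactant in energy or above it, so the saddle point should sit toward the product side. The forecaster held that only one bond forms and that closure and pyramidalization at C5 would go along with each other, so the path should have a single stage.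

Now I walk the path. Two conventions before any number: unless something else is named, an energy here is an electronic energy at B3LYP-D3(BJ)/def2-SVP in the gas phase, and a barrier is counted from the minimum at the reactant end of the path. Also, the charges are IAO charges and the bond orders are of Wiberg's kind, in the IAO basis.

I watch the gap between C5 and C2 on the way up. The calculation gives a point there: at 25% of the stretch of the path in which the bonds change the electronic energy at B3LYP-D3(BJ)/def2-SVP in the gas phase is 15.9 kcal/mol above the minimum at the reactant end of the path, with C5-C2 at 2.42 Å (bond order 0.25).

Where is the top? According to the calculation, the transition state comes at 30% of the stretch of the path in which the bonds change. On that placement: the blind forecast that the transition state would be late does not hold: judged by how far the bond changes have come, the transition state is early.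

How high is it? The calculation gives a barrier of 16.1 kcal/mol in electronic energy above the minimum at the reactant end of the path at B3LYP-D3(BJ)/def2-SVP in the gas phase. On the same geometry it gives a barrier of 16.5 kcal/mol in electronic energy above the minimum at the reactant end of the path at ωB97M-V/def2-TZVP//B3LYP-D3(BJ)/def2-SVP in the gas phase. On the height: the blind forecast of 31.0 kcal/mol for the barrier in electronic energy above the minimum at the reactant end of the path at B3LYP-D3(BJ)/def2-SVP in the gas phase came out 14.9 kcal/mol too high.

Next I look at the ring once it has closed, at the far end. The calculation finds that at 100% of the stretch of the path in which the bonds change the electronic energy at B3LYP-D3(BJ)/def2-SVP in the gas phase is -3.5 kcal/mol above the minimum at the reactant end of the path, with C5-C2 at 1.64 Å (bond order 0.85). At this level the closed ring lies below that minimum, lower than the forecaster's guess of a product near the reactant in energy or above it.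

One question is left, whether the four bonds move in one sweep or in separate bursts. On the course of the path: the blind forecast that the path would run in one stage holds: along the path the bonds change in one stage.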